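`C[C:6]1(C)[CH:4]=[C:5](c2cc(F)cc(F)c2)[CH:3]=[CH:8][S:9]1>>C[C:6](C)=[CH:4]/[C:5](c1cc(F)cc(F)c1)=[CH:3]\[CH:8]=[S:9]`

`CCO[C:5]1=[CH:4][C:6](C)(C)[S:9][CH:8]=[CH:3]1>>CCO/[C:5]([CH:4]=[C:6](C)C)=[CH:3]/[CH:8]=[S:9]`

One class holds both reactions shown: taken from left to right as drawn, either one is a six-electron ring opening of a 2H-thiopyran, in which the bond from sulfur to the saturated ring carbon breaks, to an open-chain thiocarbonyl compound with a cis middle double bond.

The single change between the two structures is the group on C5: a 3,5-difluorophenyl group in the 3,5-difluorophenyl member, an ethoxy group in the ethoxy member. On the left-hand side of each reaction stands a six-membered ring of S9, C6, C4, C5, C3 and C8, with two methyl groups on C6 and with double bonds at C4-C5 and C3-C8. On the right-hand side stands an open chain of these six atoms in the sequence S9, C8, C3, C5, C4, C6, with sulfur at one end and the carbon bearing the two methyl groups at the other. The bond changes are alike in both members. S9-C6 is lost, and with it the ring. S9-C8 rises to a double bond, as do C6-C4 and C5-C3. C4-C5 drops to a single bond, as does C3-C8. The changed group sits on C5 on both sides, and C5 is an atom whose bonds change, being one end of C4-C5 and of C5-C3. The 3,5-difluorophenyl group is bonded to C5 through a ring carbon, the ethoxy group through oxygen. Neither S9 nor C6 bears the group: C4 separates C5 from C6, and C3 and C8 separate C5 from S9.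

Reaction energies are ranked with their signs, the more negative being the lower, and not ranked at 1.0 kcal/mol or less apart; the level B3LYP-D3(BJ)/def2-SVP and electronic energy are common to the four reaction energies; one definition serves both members: right-hand side less left-hand side, taken between the reactant and the product, each at its lowest located minimum; the four numbers rest on the structures optimised in the gas phase.

Taken in the gas phase, the reaction energy is 13.2 kcal/mol in the 3,5-difluorophenyl member's case and 9.9 kcal/mol in the ethoxy member's: the ethoxy member is lower in reaction energy by 3.3 kcal/mol.

The 3,5-difluorophenyl member has a reaction energy of 11.7 kcal/mol in a conductor-like polarizable continuum model of acetonitrile, the ethoxy member one of 7.0 kcal/mol; the ethoxy member's reaction energy is the lower of the two, by 4.7 kcal/mol.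

The difference, the ethoxy member's reaction energy less the 3,5-difluorophenyl member's, is itself a reaction energy: that of a formal exchange, the ethoxy member's reaction run forwards and the 3,5-difluorophenyl member's run backwards.

The shifts from the gas phase to the conductor-like model of acetonitrile are -1.5 kcal/mol (the 3,5-difluorophenyl member) and -2.9 kcal/mol (the ethoxy member); the difference was -3.3 kcal/mol and becomes -4.7 kcal/mol: a change of 1.4 kcal/mol.

Within the class (222 counted pairs from 205 reactions), a reaction energy shifts by 1.5 kcal/mol in the median, a difference by 0.6 kcal/mol (sizes only); eight in ten differences change by 1.3 kcal/mol at most; 181 pairs can be ranked in the gas phase, and in the conductor-like model of acetonitrile the ranking is unchanged in 173, reversed in none and lost, as too close, in 8; that count includes this pair.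

If a further pair from the class is to be judged, the difference in the gas phase is kept as the estimate in the conductor-like model of acetonitrile, with 1.3 kcal/mol either way covering eight cases out of ten; the lower member stays the lower in 173 of 181 pairs that can be ranked; single reaction energies are shifted at least twice as much, 1.5 kcal/mol against 0.6 kcal/mol in the median; what is measured is the change of medium, not the error of the continuum model.

This pair's own difference changes by 1.4 kcal/mol between the two settings, outside the rule's 1.3 kcal/mol; in the gas phase as in the conductor-like model of acetonitrile, the lower reaction energy belongs to the ethoxy member.

How often such an estimate holds was counted on some computed cases of the class; for further cases it may hold less often.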